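`C[C@@H:2](c1ccc([N+](=O)[O-])cc1)/[CH:4]=[CH:5]\[CH:6]=[CH2:9]`

I start at C2. It carries a methyl group, a para-nitrophenyl group, one hydrogen, H2, and the alkene carbon C4. From C4 a chain runs on. C4 is double-bonded to C5, C5 is singly bonded to C6, and C6 is double-bonded to the methylene end, C9. That gives me a diene with a hydrogen-bearing carbon on one end. I write the step down: `C[C@@H:2](c1ccc([N+](=O)[O-])cc1)/[CH:4]=[CH:5]\[CH:6]=[CH2:9]>>C/[C:2](c1ccc([N+](=O)[O-])cc1)=[CH:4]\[CH:5]=[CH:6]/[CH3:9]`. H2 is bonded to C2 on the left of the arrow and to C9 on the right. So the C2-H2 bond breaks and the H2-C9 bond forms. I walk along the chain next. C2-C4 rises to a double bond. C4-C5 drops to a single bond. C5-C6 rises to a double bond. C6-C9 drops to a single bond. The step drawn here, read from left to right, is a [1,5]-sigmatropic hydrogen shift.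

Now my questions. How high is the saddle point of this step? How far does that height move when I keep the structures and change the level? Where does the step end, relative to where it began? I fix my convention before I touch any energy. Unless the sentence names something else, read every energy as electronic energy at ωB97M-V/def2-TZVP on geometries from B3LYP-D3(BJ)/def2-SVP in the gas phase and every barrier as measured from the reactant at its lowest located minimum. The computed saddle point carries a 37.0 kcal/mol barrier at ωB97M-V/def2-TZVP//B3LYP-D3(BJ)/def2-SVP in the gas phase, in electronic energy, above the reactant at its lowest located minimum.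

That is one number for this saddle point. I hold the structures still and set the levels side by side. One set of structures, the saddle point and the minima on both sides as optimised at B3LYP-D3(BJ)/def2-SVP, gives a barrier in electronic energy above the reactant at its lowest located minimum in the gas phase of 32.3 kcal/mol at B3LYP-D3(BJ)/def2-SVP, 36.2 kcal/mol at M06-2X/def2-TZVP, 36.7 kcal/mol at ωB97X-D/def2-TZVP and 37.0 kcal/mol at ωB97M-V/def2-TZVP. Next I take each of two levels against the level that made the geometries. From B3LYP-D3(BJ)/def2-SVP to M06-2X/def2-TZVP//B3LYP-D3(BJ)/def2-SVP the barrier, counted from the reactant at its lowest located minimum, rises by 3.9 kcal/mol; both barriers are in electronic energy in the gas phase. From B3LYP-D3(BJ)/def2-SVP to ωB97X-D/def2-TZVP//B3LYP-D3(BJ)/def2-SVP the barrier, counted from the reactant at its lowest located minimum, rises by 4.4 kcal/mol; both barriers are in electronic energy in the gas phase.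

Last, I go to the far end of the path. The calculation finds a -5.7 kcal/mol reaction energy at ωB97M-V/def2-TZVP//B3LYP-D3(BJ)/def2-SVP in the gas phase, in electronic energy, between the minima at the two ends of the path. The same path shows a -7.6 kcal/mol reaction energy at B3LYP-D3(BJ)/def2-SVP in the gas phase, in electronic energy, between the minima at the two ends of the path.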